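How high is the barrier of this step: `C(Oc1cc(-c2cnc(cc2)F)c(Cl)nc1)[C@@H]1CCCN1[C:4](=[O:7])[O:5][C:8]([CH3:2])(C)C>>[CH2:2]=[C:8](C)C.c1cc(cnc1F)-c1c(ncc(c1)OC[C@@H]1CCCN1[C:4](=[O:5])[OH:7])Cl`?

This is a loss of isobutene from a tert-butyl carbamate.

Which bonds have to change? Comparing the two sides of the drawing, O7-H2 forms, C8-O5 breaks and C2-H2 breaks. H2 is bonded to C2 on the left and to O7 on the right. The drawn structures show three further changes: C4-O7 becomes single, O5-C4 turns into a double bond, and C8-C2 becomes a double bond.

Which groups stand on those atoms? C8 is the central carbon of the tert-butyl group: besides O5 and C2, it carries two methyl groups. C2 is one of that group's three methyl carbons, and H2 is one of its hydrogens. C4 is the carbamate carbon, bonded to O5, O7 and the ring nitrogen of a pyrrolidine. That pyrrolidine ring bears, through a methylene group and an ether oxygen, a pyridine ring with a chlorine and a second pyridine ring with a fluorine. No bond in that part of the molecule forms or breaks as drawn.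

How long are the three bonds at the transition state? For the two that break, the comparison is C8-O5 measuring 1.47 Å in the path's first minimum and C2-H2 measuring 1.09 Å at the path's reactant end. Against those lengths stand O7-H2 at 1.42 Å and C8-O5 at 2.19 Å and C2-H2 at 1.24 Å in the transition state. For the forming bond, the comparison is O7-H2 measuring 0.98 Å at the product end of the path.

Bond orders are of Wiberg's kind, by GFN2-xTB. How much of each bond is present at the transition state? The two breaking bonds show a bond order of 0.21 for C8-O5 at the transition state and a bond order of 0.56 for C2-H2. The forming bond shows a bond order of 0.26 for O7-H2.

And the bonds that are drawn with a new order? Around C4, the computation gives a bond order of 1.35 for C4-O7 and a bond order of 1.38 for O5-C4. Within the tert-butyl group, the picture has a bond order of 1.34 for C8-C2.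

What does this arrangement of atoms cost? The origin of the structures and energies is a neural network potential named OrbMol v2. The potential aims to copy ωB97M-V in def2-TZVPD. The electronic energies were corrected by a small network trained on related steps at the potential's target DFT level. Energies are gas-phase electronic energy, counted from the minimum on the reactant side. The step comes out with a barrier of 39.0 kcal/mol. The barrier is that of one starting conformer.

And where do the two sides of the drawing stand in energy? For the whole step, the calculation shows a 7.9 kcal/mol reaction energy between the minima at either end, with the products together as one complex. Zero-point energy is left out of the electronic energies, while a hydrogen moves in this step.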